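Student: From one reactant with an isocyanate group next to a hydroxymethyl group, which bonds can change, and how high is each barrier?

Look at the reactant as drawn, `[H]/N=[C:6](/[N:5]=[C:2]=O)[CH2:4]O`. C6 is the hub. It carries an imine nitrogen with one hydrogen, it carries the hydroxymethyl carbon C4, and it is bonded to N5. N5 belongs to the isocyanate group, whose carbon is C2. The atoms C4, C6, N5 and C2 form a chain, with C4 and C2 at its two tips.

The data set holds two channels from this reactant. In channel 2, `[H]/N=[C:6](/[N:5]=[C:2]=O)[CH2:4]O>>N=[C:6]=[N:5][C:2](=O)[CH2:4]O`, the bond C4-C6 breaks and the bond C4-C2 forms. The hydroxymethyl group is found on the former isocyanate carbon in the product, which is one molecule. The reacting atoms form a ring of four atoms at the saddle point. In channel 1, `[H]/N=[C:6](/[N:5]=[C:2]=[O:8])[CH2:4]O>>[O+:8]#[C-:2].N=[C:6]=[N:5][CH2:4]O`, C4-C6 breaks as well. There C4-N5 forms and N5-C2 breaks, and C2 is found with its oxygen as carbon monoxide beside `N=[C:6]=[N:5][CH2:4]O`. In both products C6 is the middle carbon of a chain of two cumulated carbon-nitrogen double bonds.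

What would one say from the structures alone? The forecaster reasoned that channel 1 is a shift to the neighbouring atom, helped by the departure of a very stable small molecule. It thought that the strong bond of carbon monoxide is largely prepared in the isocyanate and should stabilise the transition state. The forecaster argued that the migrating carbon would arrive at a nitrogen that is being released. For channel 2 the forecaster pictured a tight four-membered arrangement, in which the migrating carbon would have to bridge two atoms of a roughly linear unit with poor overlap. It reasoned that the stability of the acyl product would not be felt much at the transition state. The forecaster expected that channel 1 would have the lower barrier, and it guessed a size for the gap between the two barriers.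

Now the saddle points, beginning with channel 2. The geometry shows C4-C2 at 2.10 Å and C4-C6 at 2.19 Å at the transition state of channel 2. To speak of how far a bond has changed we need a measure: the bond orders are of Wiberg's kind, in the IAO basis, at B3LYP-D3(BJ)/def2-SVP on the data set's geometries. By that measure the two forming and breaking bonds have made 52% of their change in bond order on average at the transition state of channel 2, and at the transition state of channel 2, C4-C2 is less advanced than C4-C6.

In channel 1 three bonds are in play, and the geometry shows C4-N5 at 2.11 Å and N5-C2 at 1.91 Å and C4-C6 at 1.81 Å at the transition state of channel 1. Here the three forming and breaking bonds have made 48% of their change in bond order on average. Among the three, at the transition state of channel 1, C4-C6 is less advanced than N5-C2, and at the transition state of channel 1, C4-N5 is less advanced than C4-C6.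

Set side by side, the transition state is central in both channels, and the synchronicity at the transition state of channel 1, 0.72, and that at the transition state of channel 2, 0.69, are about the same.

Then the energies, with the convention stated once: what follows is electronic energy at B3LYP-D3/TZVP in the gas phase wherever nothing else is named, with each barrier counted from the reactant as the data set optimised it on its own. The energies are the RGD1 data set's own, at B3LYP-D3/TZVP; the set assigned each saddle point to its reaction with a trained classifier and reports no path followed from any of them at a DFT level; bond orders and charges are ours, at B3LYP-D3(BJ)/def2-SVP on the data set's geometries. On which barrier stands where: the blind forecast that channel 1 would have the lower barrier does not hold: the barrier in electronic energy at B3LYP-D3/TZVP in the gas phase (above the reactant as the data set optimised it on its own) on channel 1, 85.2 kcal/mol, is higher than that on channel 2, 74.3 kcal/mol. The calculation gives the difference directly: the barrier in electronic energy at B3LYP-D3/TZVP in the gas phase (above the reactant as the data set optimised it on its own) of channel 2 lies 10.9 kcal/mol below that of channel 1. On the size of the gap: the blind forecast of 8.0 kcal/mol for the gap by which channel 1 would lie below the other, both barriers taken in electronic energy at B3LYP-D3/TZVP in the gas phase (above the reactant as the data set optimised it on its own), came out 18.9 kcal/mol too large. For the two product sides, the reaction energy in electronic energy at B3LYP-D3/TZVP in the gas phase (between the molecules of the two sides, each as the data set optimised it on its own) on channel 1, 21.3 kcal/mol, is higher than that on channel 2, 9.1 kcal/mol. The answer to your question is that channel 2 is favoured over channel 1, of the channels that the data set holds from this reactant.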